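Student: How far along its path does the saddle point of this step lie, and where does that put it among steps of its kind?

Tutor: Let us begin at the reactant end of the path, before any bond has started to change, and read the whole step as drawn: `COc1ccccc1[C:2]1=[C:9](Cl)[CH2:1][O:7][C:5](=O)[CH2:6]1>>COc1ccccc1[C:2]([C:9](Cl)=[CH2:1])=[CH2:6].O=[C:5]=[O:7]`.

The step drawn here, read from left to right, is a retro-hetero-Diels-Alder loss of carbon dioxide from a 3,6-dihydro-2-pyranone to a diene.

Take the left-hand molecule atom by atom. It holds one six-membered lactone ring, and going round that ring you meet C2, C9, C1, O7, C5, C6 and then C2 again. C2 and C9 share the one carbon-carbon double bond of that ring. C1 is a methylene carbon, joined to C9 and to the ring oxygen O7. C5 is the carbonyl carbon: it carries an oxygen outside the ring by a double bond, and inside the ring it is joined to O7 and to C6. C6 is a second methylene carbon, and it links C5 back to C2.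

Now the groups on these atoms. C2 bears an aryl ring with a methoxy group on the carbon next to the point of attachment. C9 bears a chlorine atom. These two substituents therefore stand on the two neighbouring carbons of the double bond. C1 and C6 each carry two hydrogens and no other group.

Next, the bonds. Two bonds must break, and both are single bonds as drawn. C6-C5 breaks, which cuts the carbonyl carbon from the carbon chain. C1-O7 breaks, which cuts the ring oxygen from the methylene carbon C1. Four further bonds change their order, and the drawn structures show each of these changes. O7-C5 rises to a double bond, and C5 with its two oxygens leaves as carbon dioxide, `O=C=O`. C6-C2 rises to a double bond. C9-C1 rises to a double bond. C2-C9 drops to a single bond. No pair of atoms that starts unbonded ends up bonded here.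

What remains is the chain of four carbons C6, C2, C9 and C1, which is the diene `[CH2:1]=[C:9](Cl)[C:2](=[CH2:6])c1ccccc1OC`. C6 and C1 are its two methylene ends, the aryl group stays on C2, and the chlorine stays on C9.

Counted from the minimum at the reactant end of the path, the energies are electronic, at B3LYP-D3(BJ)/def2-SVP in the gas phase; how far a bond has come is measured by the share made of its change in Wiberg bond order from end to end of the path.

39.5 kcal/mol up to the saddle point, -0.5 kcal/mol from end to end of the path.

The saddle point has C6-C5 at 1.73 Å (bond order 0.65) and C1-O7 at 2.25 Å (bond order 0.25).

There the two breaking bonds have come 53% of their way on the mean; in its class, 409 steps computed alike, the median is 53% and eight of ten lie between 50% and 56%: this step lies inside that span.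

Up to a reaction energy of -0.4 kcal/mol, their median, these steps make up the half with the lower reaction energies, with saddle points at a median of 53%; the other half at 54%: within a point of each other: in this class the two halves do not part; this step is of the half with the lower reaction energies.

Three classes, computed alike and ordered by their median reaction energies, each with that median and, behind it, the median of how far the bonds have come at its saddle points: 205 steps of the kind a 1,3-dipolar cycloaddition of a nitrile sulfide to an alkyne: -75.4 kcal/mol, 18%; 90 steps of the kind a [3,3]-sigmatropic rearrangement of an allylic imidate to an amide (the Overman type): -19.1 kcal/mol, 45%; this step's own class, 409 steps: -0.4 kcal/mol, 53%.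

In 0 of every 100 steps of this step's class the bond that stands in C6-C5's place is further along at the saddle point than the one in C1-O7's, in 100 the other way round; in 0 the two are level or no call can be made; in this step C1-O7 is the further along.

Within 3 points of the median of this step's class: there lie eight of ten or more of its steps, and so much a next step of the class has to allow for. With the geometries unchanged, a better level, ωB97M-V/def2-TZVP, gives this step a barrier of 46.9 kcal/mol. At ωB97M-V/def2-TZVP the median reaction energy for the 1,3-dipolar cycloaddition of a nitrile sulfide to an alkyne would be about -83 kcal/mol in place of -75.4 kcal/mol.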